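`Fc1c(F)c(F)c(/[C:10]([CH:8]=[CH2:3])=[CH:5]/[CH:6]=[CH:9]\[CH3:4])c(F)c1F`

Look at what sits on the chain as drawn: a pentafluorophenyl ring on C10, a methyl group with C4 as its carbon, a bare methylene end at C3, and one hydrogen each on C9, C6, C5 and C8: `Fc1c(F)c(F)c(/[C:10]([CH:8]=[CH2:3])=[CH:5]/[CH:6]=[CH:9]\[CH3:4])c(F)c1F>>Fc1c(F)c(F)c([C:10](=[CH:8]/[CH3:3])/[CH:5]=[CH:6]\[CH:9]=[CH2:4])c(F)c1F`. The step drawn here, read from left to right, is a [1,7]-sigmatropic hydrogen shift. What is the reactant, then? You have an open chain of seven carbons, which you can read off in the order C4, C9, C6, C5, C10, C8, C3, and the pentafluorophenyl ring is its one branch. Three double bonds lie along that chain: C9-C6, C5-C10 and C8-C3. The double bond C9-C6 is drawn cis. Single bonds separate them, C6-C5 and C10-C8, and a further single bond, C4-C9, joins the methyl carbon to the row. Which hydrogen shifts? H4, one of the three on C4. Where does it end up? On C3, the methylene carbon at the other end of the chain. The H4-C4 bond breaks and the new H4-C3 bond forms. What happens to the carbons in between? Every bond along the chain changes its order. C4-C9 rises to a double bond, C9-C6 drops to a single bond, C6-C5 rises to a double bond, C5-C10 drops to a single bond, C10-C8 rises to a double bond, and C8-C3 drops to a single bond. In the product you find the methyl group at C3 and the bare methylene end at C4, and C10, still bearing the pentafluorophenyl ring, is now doubly bonded to C8. Barriers from the reactant at its lowest located minimum, in electronic energy, in the gas phase, on geometries optimised at B3LYP-D3(BJ)/def2-SVP. At B3LYP-D3(BJ)/def2-SVP this step's barrier is 22.5 kcal/mol, at B3LYP-D3(BJ)/def2-TZVP 24.6 kcal/mol: a move by +2.1 kcal/mol. Eight of ten of the 151 steps of its class computed alike show a move between +1.8 kcal/mol and +2.7 kcal/mol, with a median of +2.1 kcal/mol: this step lies inside that span. What to allow for on a next step of this class computed alike: 0.6 kcal/mol around the barrier at B3LYP-D3(BJ)/def2-SVP with the class's median added, as in eight of ten or more of these steps. Tried on this step: 24.6 kcal/mol expected, 24.6 kcal/mol found at B3LYP-D3(BJ)/def2-TZVP: off by 0.0 kcal/mol, inside the allowance.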